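Two bonds have to be made, and the labels in `C[C:4](C)=[N+:2]=[N-:6].CC(=O)[C:9](C)=[CH2:3]>>CC(=O)[C@:9]1(C)[C:4](C)(C)[N:2]=[N:6][CH2:3]1` name them: C4-C9 and N6-C3. No bond has to break outright. C4-N2 drops to a single bond, and C9-C3 drops to a single bond.

The left-hand partner is the diazo compound `C[C:4](C)=[N+:2]=[N-:6]`. It is a chain of three atoms, C4, N2 and N6. C4 carries two methyl groups and is double-bonded to N2, N2 is drawn with a positive formal charge, and N6 at the end of the chain is drawn with a negative one. The right-hand partner is the enone `[CH2:3]=[C:9](C)C(C)=O`. C3 is the bare methylene end of its alkene, and C9 carries a methyl group and the acetyl group. The carbonyl of that acetyl group stays as drawn on both sides of the arrow.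

Now read across the arrow. The two ends of the three-atom chain each pick up one alkene carbon: C4 bonds to C9, and N6 bonds to C3. The product `CC(=O)[C@@:9]1(C)[CH2:3][N:6]=[N:2][C:4]1(C)C` is a five-membered ring running C9, C4, N2, N6, C3 and back to C9. N2 and N6 are joined by a double bond in that ring, and both formal charges are gone. C9 ends up bonded to four carbons, and C4 to three carbons and N2. That is the orientation as drawn: the carbon with the two methyl groups lands next to the carbon with the acetyl group, and the nitrogen end lands on the methylene.

Both new bonds belong to the same step, and the calculation has one saddle point for it. There the reacting atoms C4, N2, N6, C3 and C9 form a ring of five atoms, and the carbonyl of the acetyl group is s-trans to the reacting C9-C3 double bond. How high does that saddle point stand?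

Each number in a solvent rests on single points at the gas-phase geometries, in electronic energy at B3LYP-D3(BJ)/def2-SVP, and is set against the gas phase; the barrier is counted from the complex of the two partners; up to 0.5 kcal/mol counts as about the same. For the step as drawn, the calculation finds a barrier of 15.8 kcal/mol in the gas phase. The conductor-like model lowers the barrier by 1.4 kcal/mol in acetonitrile and lowers it by 0.7 kcal/mol in toluene. The two methyl groups on C4 remain as substituents of the drawn product's ring. SMD lowers the barrier by 1.4 kcal/mol in acetonitrile and lowers it by 0.6 kcal/mol in toluene. In the drawn product the acetyl group hangs off C9 as a substituent of the ring. Which of the two continuum models is used, the conductor-like one or SMD, moves the barrier by no more than 0.5 kcal/mol for either solvent. The charges are IAO charges. The labelled atoms are C4, N2 and N6 of the diazo chain and C9 and C3 of the alkene; at them C4-C9 forms, N6-C3 forms, C4-N2 drops to a single bond, and C9-C3 drops to a single bond. The labelled atoms bear 0.15 e less charge, whatever its sign, at the transition state than at the reactant end of the path. Take 100 steps computed alike whose labelled atoms bear over 0.10 e less charge, signs aside, at the transition state: acetonitrile in the conductor-like model lowers the barrier in 31 of them, leaves it about the same in 36 and raises it in 33; this step is among the 31 with the lower barrier; in SMD acetonitrile lowers this step's barrier.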